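The diene `CC(=O)O/[CH:9]=[CH:2]/[CH:3]=[CH2:7]` carries an acetoxy group, attached through oxygen, on its terminal carbon C9, and its other end, C7, is a methylene end. The alkyne `CN(C)C(=O)[C:1]#[CH:6]` bears a dimethylamide group on C1, and its other carbon, C6, holds a hydrogen. The reaction as drawn is `CC(=O)O/[CH:9]=[CH:2]/[CH:3]=[CH2:7].CN(C)C(=O)[C:1]#[CH:6]>>CC(=O)O[C@H:9]1[CH:2]=[CH:3][CH2:7][C:1](C(=O)N(C)C)=[CH:6]1`. C7-C1 forms and C9-C6 forms, so a ring of six carbon atoms closes. In the drawn product C3-C2 rises to a double bond, C7-C3 and C2-C9 each drop to a single bond, and C1-C6 drops to a double bond. C9 becomes a saturated ring carbon that keeps the acetoxy group, and C1 keeps the dimethylamide group. The step drawn here, read from left to right, is a Diels-Alder reaction with an alkyne as the dienophile. Turning an acyl group about its bond to the alkyne carbon can give more than one saddle point, and only one of them is given here, so its barrier is not shown to be the lowest; a check of eight reactions of amide, aldehyde, trifluoromethyl ketone and diester alkynes (b3lyp-d3bj with def2-svp, up to five starts each) found two to four, the two lowest about the same in height on six, close on two.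

From these structures the forecaster reasoned that the acetoxy group should act as a donor and raise the frontier orbital of the diene. The forecaster argued that the dimethylamide group should withdraw electrons, and it judged the pairing to be matched. The forecaster thought an amide a weaker activator than an ester or a ketone. The forecaster reasoned that a terminal alkyne should react less readily than an alkene because the bent geometry of the transition state should cost energy. The forecaster concluded that the barrier should lie a little below that of a typical unactivated cycloaddition. For the overall change, a triple bond going to a double bond and two pi bonds going to two sigma bonds should be clearly downhill. The forecaster reasoned, mistakenly, that an alkyne dienophile should still release less energy than a typical alkene dienophile; an alkyne generally releases more, because the pi bond it gives up is weaker.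

The level is ωB97M-V/def2-TZVP//B3LYP-D3(BJ)/def2-SVP in the gas phase, the energies are given in electronic energy and a barrier is counted from the separated molecules, unless something else is named. The calculation arrives at a barrier of 18.7 kcal/mol in electronic energy above the separated molecules at ωB97M-V/def2-TZVP//B3LYP-D3(BJ)/def2-SVP in the gas phase. Concerning this height, the blind forecast of 22.0 kcal/mol for the barrier in electronic energy above the separated molecules at ωB97M-V/def2-TZVP//B3LYP-D3(BJ)/def2-SVP in the gas phase turned out 3.3 kcal/mol too high. The vibrational ground state enters next, with a barrier of 19.7 kcal/mol in electronic energy with zero-point energy above the separated molecules at ωB97M-V/def2-TZVP//B3LYP-D3(BJ)/def2-SVP in the gas phase. Thermal terms then bring a barrier of 19.1 kcal/mol in enthalpy above the separated molecules at ωB97M-V/def2-TZVP//B3LYP-D3(BJ)/def2-SVP in the gas phase. Going from electronic energy to enthalpy at B3LYP-D3(BJ)/def2-SVP in the gas phase moves the barrier, counted from the separated molecules, by 0.4 kcal/mol: the two values count as about the same.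

The quantity that enters the rate of a step is the difference between the saddle point and the starting molecules in their standard state.

The climb in this measure stands at a barrier of 32.6 kcal/mol in free energy (harmonic, 1 atm) above the separated molecules at ωB97M-V/def2-TZVP//B3LYP-D3(BJ)/def2-SVP in the gas phase. Going from electronic energy to free energy (harmonic, 1 atm) at B3LYP-D3(BJ)/def2-SVP in the gas phase raises the barrier, counted from the separated molecules, by 13.9 kcal/mol. A different handling of the soft vibrations brings a barrier of 33.8 kcal/mol in free energy (low modes after Grimme, 1 atm) above the separated molecules at ωB97M-V/def2-TZVP//B3LYP-D3(BJ)/def2-SVP in the gas phase. A change of standard state leads to a barrier of 30.7 kcal/mol in free energy (harmonic, 1 M) above the separated molecules at ωB97M-V/def2-TZVP//B3LYP-D3(BJ)/def2-SVP in the gas phase. The remaining combination is a barrier of 31.9 kcal/mol in free energy (low modes after Grimme, 1 M) above the separated molecules at ωB97M-V/def2-TZVP//B3LYP-D3(BJ)/def2-SVP in the gas phase.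

The step ends with a reaction energy of -61.5 kcal/mol in electronic energy between the minima at the two ends of the path at ωB97M-V/def2-TZVP//B3LYP-D3(BJ)/def2-SVP in the gas phase. The same two minima yield a reaction energy of -60.4 kcal/mol in electronic energy between the minima at the two ends of the path at B3LYP-D3(BJ)/def2-SVP in the gas phase. The calculation also provides a reaction energy of -64.7 kcal/mol in electronic energy between the separate, relaxed molecules of the two sides at ωB97M-V/def2-TZVP//B3LYP-D3(BJ)/def2-SVP in the gas phase. The blind forecast of -36.0 kcal/mol for the reaction energy in electronic energy between the separate, relaxed molecules of the two sides at ωB97M-V/def2-TZVP//B3LYP-D3(BJ)/def2-SVP in the gas phase turned out 28.7 kcal/mol too high.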